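The question: which bonds change in the step `Cl[C:7]1=[CH:4]C[CH:1]=[CH:9]1.c1coc([C:2](c2ccco2)=[S:8])c1>>Cl[C:7]1=[CH:9][C@H:1]2C[C@@H:4]1[S:8][C:2]2(c1ccco1)c1ccco1`, what barrier does it carry in each of two calculations, and what is to be allowed for on a next step of its class? In `Cl[C:7]1=[CH:4]C[CH:1]=[CH:9]1` a chlorine atom sits on C7, which is doubly bonded to the reacting carbon C4, while the other reacting carbon, C1, is doubly bonded to C9; C1 and C4 each carry one hydrogen. The ring of this molecule has five members, closed by a methylene group between C1 and C4. In `[S:8]=[C:2](c1ccco1)c1ccco1` the thiocarbonyl carbon C2 carries two furan rings, each joined through the ring carbon next to its oxygen, and S8 is bonded to C2 alone. The step drawn here, read from left to right, is a hetero-Diels-Alder reaction of a diene with a thiocarbonyl compound. The diene runs C4, C7, C9, C1, with C1 and C4 as its two ends. Two bonds form: C1-C2 joins one end of the diene to the thiocarbonyl carbon, and C4-S8 joins the other end to the sulfur. C2-S8 drops to a single bond. C7-C4 drops to a single bond, C1-C9 drops to a single bond, and C9-C7 rises to a double bond. The new ring in `Cl[C:7]1=[CH:9][C@H:1]2C[C@@H:4]1[S:8][C:2]2(c1ccco1)c1ccco1` has six members, C1, C2, S8, C4, C7 and C9, and the methylene group bridges it between C1 and C4. C1 now bears C2, a carbon with two furan rings, and C4 now bears the sulfur. Barriers from the separated molecules, in electronic energy, in the gas phase, on geometries optimised at B3LYP-D3(BJ)/def2-SVP. The barrier of this step: 8.3 kcal/mol at M06-2X/def2-TZVP; 7.8 kcal/mol at ωB97M-V/def2-TZVP; the move, -0.5 kcal/mol. The class's own record, 148 steps computed alike: a median move of +0.6 kcal/mol, eight of ten from -0.5 kcal/mol to +1.2 kcal/mol: this step lies at the lower edge of that span. The median move of the class, +0.6 kcal/mol, falls short of the allowance in size, so the allowance weighs more; the class's median added to the barrier at M06-2X/def2-TZVP estimates the barrier at ωB97M-V/def2-TZVP for a next step computed alike, 1.1 kcal/mol being the allowance: in eight of ten cases or more a counted step stayed within the allowance. By themselves this step's two barriers differ by 0.5 kcal/mol; with the median added the sum reads 8.9 kcal/mol and misses by 1.1 kcal/mol: within the allowance; on this step the median added makes the miss larger, not smaller. The 148 steps counted include this step.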